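`[C-:4]#[O+:9].O=[C:5](O)[O:7]O`

How does the carbon of carbon monoxide end up between C5 and O7?

Start with the bonds that have to be made and broken: two bonds have to form, C4-C5 and C4-O7, and one has to break, C5-O7, in the reaction `[C-:4]#[O+:9].O=[C:5](O)[O:7]O>>O=[C:5](O)[C:4](=[O:9])[O:7]O`. Read the left side slowly. C4 is the carbon end of carbon monoxide, drawn with a negative formal charge, and O9 is its oxygen, drawn with a positive formal charge and joined to C4 by a triple bond. C5 is the carbon of the second molecule. It carries a doubly bonded oxygen, a hydroxy group and O7, and O7 in turn carries a hydroxy group of its own, so a chain runs from C5 through O7 to a further oxygen.

Now read the right side. C4 stands between C5 and O7, with O9 still on it, and C4-O9 is drawn as a double bond. The link between C5 and O7 is gone, so one carbon atom has been slotted into it. The doubly bonded oxygen and the hydroxy group stay on C5, and the hydroxy group stays on O7. C4, C5 and O7 are the three atoms of the ring at the transition state, and C4-O9 lies outside that ring.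

That leaves two questions open. Where along the path does the transition state lie? And do the bonds change together, or one after the other? We can answer both by walking along the path from the reactant end to the product end, looking at C4-C5, C4-O7 and C5-O7 on the way.

For that walk we need two conventions. What follows is electronic energy at B3LYP-D3(BJ)/def2-SVP in the gas phase wherever nothing else is named, with each barrier counted from the complex of the two partners. As for the bonds, by bond order is meant the Wiberg bond order in the IAO basis.

Take the saddle point of the walk. The transition state lies at 42% of the stretch of the path in which the bonds change, and judged by how far the bond changes have come, the transition state is late. Its height comes out as a 48.2 kcal/mol barrier in electronic energy above the complex of the two partners at B3LYP-D3(BJ)/def2-SVP in the gas phase. Beside it stands a 54.3 kcal/mol barrier in electronic energy above the complex of the two partners at ωB97M-V/def2-TZVP//B3LYP-D3(BJ)/def2-SVP in the gas phase.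

Then stop at the next place worth a look, and keep your eye on the three labelled bonds. How do they stand past the saddle point? 50% into the stretch of the path in which the bonds change, the electronic energy at B3LYP-D3(BJ)/def2-SVP in the gas phase stands at 44.8 kcal/mol above the complex of the two partners; C4-C5 is 1.49 Å long (bond order 0.90), C4-O7 is 1.82 Å long (0.47), C5-O7 is 1.86 Å long (0.28).

Now the second question. Along the path the bonds change in one stage. As for the sequence, along the path C4-C5 changes before C4-O7, and along the path C4-C5 changes before C5-O7. Each bond can also be placed on the path by its own midpoint: C4-C5 reaches half of its change at 22% of the stretch of the path in which the bonds change, C4-O7 reaches half of its change at 54% of that stretch, and C5-O7 reaches half of its change at 37% of that stretch.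

Go on along the stretch and look once more at the pair of bonds at O7, C5-O7 and C4-O7. What is left of the link between C5 and O7 there? 99% into the stretch of the path in which the bonds change, the electronic energy at B3LYP-D3(BJ)/def2-SVP in the gas phase stands at 5.7 kcal/mol above the complex of the two partners; C4-C5 is 1.52 Å long (bond order 0.87), C4-O7 is 1.40 Å long (0.91), C5-O7 is 2.37 Å long (0.05).

One caution: the point at 99% of that stretch is not the path's end: its energy stands 13.7 kcal/mol above the minimum at the product end of the path. The step has a reaction energy in electronic energy between the minima at the two ends of the path at B3LYP-D3(BJ)/def2-SVP in the gas phase that comes to -8.0 kcal/mol.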